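Look at the two structures with me and ask what a forecaster who has nothing else would think first. The forecaster thought of a four-membered ring being closed from two double bonds, and it expected a hard climb for that. Let me fix the names before we go on: partner A is `C/[CH:7]=[C:6](/C)N`, which bears C6 and C7, and partner B is `[O:5]=[C:8](O)O`, which bears O5 and C8. On the drawn structures C6-C8 forms and C7-O5 forms, so the product `C[C@H:7]1[O:5][C:8](O)(O)[C@@:6]1(C)N` carries an oxetane ring. C6 bears the amino group and a methyl group, C7 bears a methyl group and a hydrogen, and C8 bears two hydroxyl groups.

How did the reasoning go from there? The forecaster reasoned that the amino group should push electron density toward C7, so that the pairing asked for would not make good use of that polarisation. It expected the carbon-carbon contact to be the easier of the two events, since the amino group could steady positive character next to it, but that reasoning is mistaken: bonding at C6 first would leave the positive character on C7, out of conjugation with the amino group. The forecaster argued that the carbonyl oxygen would be a poor partner for C7, and it expected the methyl group on C7 to give a cationic centre there little help. From this it guessed that C6-C8 would be the tighter contact at the saddle point and that C7-O5 would still be the wider one. For the place of the saddle point along the path, the forecaster guessed a central one, because the ring should already be taking form while the product would not be strongly favoured in energy. The ring being hard to close in the ground state, the barrier was expected to be high.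

Now to the calculation, and geometry comes first. The reacting atoms form a ring of four atoms at the saddle point, and the vibrational analysis there has a single imaginary frequency of 919i cm-1. How close are the two carbon atoms? The optimised structure shows a C6-C8 distance of 1.85 Å at the transition state. The forecast of 2.00 Å for C6-C8 is 0.15 Å longer than the calculated value and counts as a hit. And the oxygen end of the ring? There you find a C7-O5 distance of 2.12 Å. On this second contact, the forecast of 2.25 Å for C7-O5 is 0.13 Å longer than the calculated value and counts as a hit.

Distances tell you where the atoms stand; how much bonding is there? One convention before the answer: charges are IAO charges and bond orders are Wiberg bond orders in the IAO basis, at B3LYP-D3(BJ)/def2-SVP. With that settled, C6-C8 stands at 56% of its change in bond order at the transition state, and C7-O5 stands at 27% of its change in bond order. For the pair, the two forming bonds have made 41% of their change in bond order on average. Where along the path does that place the saddle point? The blind forecast that the transition state would be central holds: this is a central transition state.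

Charge moves between the molecules as well: partner A has given up 0.36 e of charge at the transition state.

What is left is the height of the climb, and for that you need to know what is being counted: what follows is electronic energy at ωB97M-V/def2-TZVP on geometries from B3LYP-D3(BJ)/def2-SVP in the gas phase wherever nothing else is named, with each barrier counted from the complex of the two partners. The reaction as a whole comes with a reaction energy of 12.7 kcal/mol in electronic energy between the minima at the two ends of the path at ωB97M-V/def2-TZVP//B3LYP-D3(BJ)/def2-SVP in the gas phase. How high is the saddle point itself? Two methods go ahead of the one you want. One of them yields a barrier of 67.2 kcal/mol in electronic energy above the complex of the two partners at B3LYP-D3(BJ)/def2-SVP in the gas phase. Another yields a barrier of 67.4 kcal/mol in electronic energy above the complex of the two partners at M06-2X/def2-TZVP//B3LYP-D3(BJ)/def2-SVP in the gas phase. The reference method of this lecture returns a barrier of 64.8 kcal/mol in electronic energy above the complex of the two partners at ωB97M-V/def2-TZVP//B3LYP-D3(BJ)/def2-SVP in the gas phase. Set against that number, the blind forecast of 40.0 kcal/mol for the barrier in electronic energy above the complex of the two partners at ωB97M-V/def2-TZVP//B3LYP-D3(BJ)/def2-SVP in the gas phase lies 24.8 kcal/mol under the calculated value.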